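We put two reactions on the board, `C=C(C)[N:3]=[C:7]=N.[H][H]>>[H]/N=[CH:7]/[NH:3]C(=C)C` on the left and `O[C:11](O)=[O:10].C[CH:9]=[CH2:8]>>C[CH:9]1[C:11](O)(O)[O:10][CH2:8]1` on the right, and call them the first reaction and the second reaction. Between dihydrogen adding across a carbodiimide and propene adding across the carbon-oxygen double bond of carbonic acid, which barrier stands higher, and how does the gap between the two move on the way from electronic energy to free energy?

Let us start on the left and read the carbodiimide atom by atom. A methylene end is double-bonded to a carbon that also bears a methyl group, and that carbon is joined to N3: the substituent on N3 is an isopropenyl group. N3 is double-bonded to C7, and C7 is double-bonded in turn to a nitrogen that bears one hydrogen. C7 carries two double bonds and nothing else. Facing it stands dihydrogen, the pair Ha and Hb joined by a single bond.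

Now we go through what changes. Ha-Hb breaks. C7-Hb forms, and N3-Ha forms. N3-C7 drops to a single bond. The other double bond at C7, the one to the terminal nitrogen, is drawn the same on both sides, and the isopropenyl group stands unchanged with its carbon-carbon double bond. What we have at the end is an amidine: C7 carries Hb, keeps its double bond to the terminal nitrogen and is singly bonded to N3, and N3 carries Ha beside the isopropenyl group. The drawn product is an open chain. At the transition state the reacting atoms Ha, Hb, N3 and C7 form a ring of four atoms.

Turning to the right of the board, carbonic acid is a central carbon, C11, with a double bond to O10 and two hydroxyl groups. Propene is a chain of three carbons: C8 is the methylene end, and C9 is the inner alkene carbon, carrying one hydrogen and the methyl group, with a double bond between C8 and C9.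

Here C9-C11 forms and C8-O10 forms. C9-C8 drops to a single bond, and C11-O10 drops to a single bond. Nothing in this drawing breaks. The product is an oxetane, a drawn ring of four atoms that runs from C9 to C11 to O10 to C8 and back to C9. C11 bears both hydroxyl groups in the ring, and C9 bears the methyl group. At the transition state C8, C9, C11 and O10 form a ring of four atoms.

Side by side, the two drawings share a shape of change: a new pair of bonds goes onto the two ends of a double bond, and the reacting atoms close a ring of four at the transition state. They part in several ways. The first reaction loses a single bond outright and ends as an open chain. The second reaction gives up two double bonds and ends as a ring. Nitrogen and carbon take up the incoming atoms on the left, while carbon and oxygen join to each other on the right.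

Looking across the board, we note that one or more of the bonds that form or break in the first reaction end at a hydrogen atom, in the second reaction none does; both start from two molecules and end as one; the two are paired because their electronic barriers lie within 5.0 kcal/mol, their heavy atoms within three, they share no molecule and are not of one class.

Back on the left, N3 and C7 end up carrying Ha and Hb, and the isopropenyl group is a bystander. On the right, the methyl group on C9 and the hydroxyl groups on C11 ride along into the new ring.

All barriers here stand at ωB97M-V/def2-TZVP on geometries from B3LYP-D3(BJ)/def2-SVP in the gas phase; each barrier is counted from the separated molecules. Temperature 298.15 K; zero-point and thermal terms from a frequency calculation at B3LYP-D3(BJ)/def2-SVP.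

The barrier of the first reaction, kind by kind, in kcal/mol: 62.6 (electronic energy), 64.1 (with zero-point energy), 62.3 (enthalpy), 71.1 (free energy, harmonic, 1 atm), 69.2 (free energy, low modes after Grimme, 1 M).

The second reaction's barrier in kcal/mol: electronic energy 63.8; with zero-point energy 63.8; enthalpy 63.2; free energy (harmonic, 1 atm) 75.5; free energy (low modes after Grimme, 1 M) 73.7.

At 298.15 K a move of the standard state from 1 atm to 1 M takes 1.9 kcal/mol (RT ln 24.46) off both free-energy barriers: two molecules become one saddle point in each reaction. Apart from the standard state, the last step moves the first reaction's barrier by 0.0 and the second's by +0.1 kcal/mol: the low modes' treatment after Grimme.

In electronic energy the second reaction's barrier is the higher by 1.2 kcal/mol, in free energy (low modes after Grimme, 1 M) by 4.5 kcal/mol: the gap has grown by 3.3 kcal/mol. Zero-point energy gives +1.5, the step to enthalpy -1.2, the step to free energy -3.5 and the last step -0.1 kcal/mol to the first reaction's barrier less the second's; a plus raises the first reaction's barrier against the second's. The largest of the four parts is that of the step to free energy; that step leads in 42 of every 100 pairs of this kind (a hydrogen at the changing bonds in one reaction alone; both from two molecules to one) chosen as this one is, computed alike, in which one step leads at all; what the step to free energy gives, zero-point energy takes back in part. From enthalpy to free energy (harmonic, 1 atm) the second reaction's barrier shifts by +12.3 and the first reaction's by +8.8 kcal/mol; 3.5 kcal/mol lies between the two steps, and the higher one is the second reaction's. The first reaction's step from enthalpy to free energy (harmonic, 1 atm), +8.8 kcal/mol, by its parts: +8.4 from translation, +0.9 from rotation, -0.5 kcal/mol from vibrations. Of the second reaction's step of +12.3 kcal/mol from enthalpy to free energy (harmonic, 1 atm), translation gives +10.6, rotation +5.0, the vibrations -3.3 kcal/mol. The gap between the two steps comes from the motion of whole molecules (translation and rotation), 6.3 kcal/mol; 2.8 kcal/mol of it is taken back by the vibrations; in 82 of 100 pairs of this kind in which this step leads the larger of the two differences comes from the motion of whole molecules. In 67 of 100 pairs of this kind the zero-point step is the lower where a hydrogen is among the atoms whose bonds form or break; in this pair it is the other way round; here every pair of the kind is counted, whichever step leads, and only the two zero-point steps are compared.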